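`Clc1cccc([CH2:6]/[CH:10]=[CH:5]\[CH:1]=[CH:9]/[CH:11]=[CH2:8])c1>>Clc1cccc(/[CH:6]=[CH:10]/[CH:5]=[CH:1]\[CH:9]=[CH:11]/[CH3:8])c1`

`C1CC([CH2:6]/[CH:10]=[CH:5]\[CH:1]=[CH:9]/[CH:11]=[CH2:8])C1>>C1CC(/[CH:6]=[CH:10]/[CH:5]=[CH:1]\[CH:9]=[CH:11]/[CH3:8])C1`

Each of the two reactions drawn here, read from left to right, is a [1,7]-sigmatropic hydrogen shift.

What stays the same in both reactions is the working part: an open chain of seven carbons, running from C6 through C10, C5, C1, C9 and C11 to C8, with three alternating double bonds. C6 is a saturated carbon carrying H6 and a second hydrogen, and C8 is the methylene end of the chain. In the 3-chlorophenyl member and the cyclobutyl member alike, H6-C6 breaks and H6-C8 forms. Along the chain as drawn, C6-C10 rises to a double bond, C5-C1 rises to a double bond and C9-C11 rises to a double bond. C10-C5 drops to a single bond, C1-C9 drops to a single bond and C11-C8 drops to a single bond.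

The one change between the members is the group on C6, an atom of the bond that breaks. In the 3-chlorophenyl member that group is a benzene ring with a chlorine atom at the meta position. In the cyclobutyl member it is a saturated ring of four carbons, attached through one of them. The products are open-chain trienes: C8 ends as a methyl group, and C6 is a double-bond carbon that keeps its group and one hydrogen.

No lower barrier is named where the two lie within 1.0 kcal/mol; for either member a barrier is the height above the reactant at its lowest located minimum; one set of geometries, from B3LYP-D3(BJ)/def2-SVP, serves both kinds of energy, and the harmonic frequencies come from there too; the level and the medium stay the same throughout: B3LYP-D3(BJ)/def2-SVP, in the gas phase; 298.15 K and 1 atm, ideal gas, are the conditions of the free energies. In electronic energy the calculation gives 18.2 kcal/mol for the 3-chlorophenyl member and 20.7 kcal/mol for the cyclobutyl member: the two lie 2.5 kcal/mol apart, and the 3-chlorophenyl member has the lower barrier. In free energy the barrier is 18.0 kcal/mol for the 3-chlorophenyl member and 19.9 kcal/mol for the cyclobutyl member; between the two lies a gap of 1.9 kcal/mol, the 3-chlorophenyl member being the lower. The barriers move by -0.2 kcal/mol for the 3-chlorophenyl member and by -0.8 kcal/mol for the cyclobutyl member between electronic energy and free energy: the gap (the cyclobutyl member's barrier less the 3-chlorophenyl member's) goes from +2.5 kcal/mol to +1.9 kcal/mol and so moves by 0.6 kcal/mol. For the 164 pairs counted in this class, which 66 reactions make up, by size, the median move is 0.7 kcal/mol for a barrier and 0.3 kcal/mol for a gap, and eight gaps of ten move by 0.7 kcal/mol or less; among the 102 pairs with a called gap in electronic energy the order is the same in free energy for 79, the other way round for none and too close to call for 23; the count takes in this pair too. Where a further pair of the class comes in, the gap in free energy is usually found within 0.7 kcal/mol of the gap in electronic energy; a barrier by itself moves by 0.7 kcal/mol in the median, at least twice as far as a gap (0.3 kcal/mol); none of these numbers says how accurate the harmonic treatment is. For this pair the gap's move is 0.6 kcal/mol: within the 0.7 kcal/mol that covers eight cases of ten; and the order stands: the lower barrier is the 3-chlorophenyl member's in electronic energy and in free energy.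

How often such an estimate holds was counted on some computed cases of the class; for further cases it may hold less often.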